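`C[C@H:7]1[C:4](=[O:3])[CH2:1][CH:6]=[C:8]1c1cccc(C#N)c1`

A methyl group and one hydrogen sit on C7, a phenyl ring with a cyano group at its meta position sits on the neighbouring C8, O3 is the ketone oxygen on C4, and C1, on the other side of C4, is a methylene carbon: `C[C@H:7]1[C:4](=[O:3])[CH2:1][CH:6]=[C:8]1c1cccc(C#N)c1>>C/[CH:7]=[C:8](\c1cccc(C#N)c1)[CH:6]=[CH2:1].[C-:4]#[O+:3]`. As drawn, from left to right, this step is a cheletropic loss of carbon monoxide from a cyclic ketone to a diene.

The left side is one molecule, a five-membered ring made up of C7, C4, C1, C6 and C8. The ketone carbon C4 has C7 and C1 as its two ring neighbours. C6 carries one hydrogen, is bonded to C1, and is joined to C8 by the double bond of the ring. C7 is the stereocentre of the ring and is joined to C8 by a single bond.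

The right side holds two molecules: an open-chain diene, `[CH2:1]=[CH:6]/[C:8](=[CH:7]/C)c1cccc(C#N)c1`, and carbon monoxide, `[C-:4]#[O+:3]`, made up of C4 and O3 alone. Two bonds break, C7-C4 and C1-C4, and both of them belong to the ketone carbon. No two atoms that were apart on the left become bonded on the right. C7-C8 rises to a double bond and C6-C1 rises to a double bond, while C8-C6 drops to a single bond. The C4-O3 bond, double in the ketone, is drawn triple in carbon monoxide, with a formal minus charge on C4 and a formal plus charge on O3. In the diene, C1 is a terminal methylene and C7 is a doubly bonded carbon with no stereocentre left there. As drawn, the methyl group and the aryl ring stand on the same side of the C7-C8 double bond.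

Only the level of the energy changes: the geometries are those of B3LYP-D3(BJ)/def2-SVP; the energies are electronic, in the gas phase; a reaction energy is the difference between the separate, relaxed molecules of the two sides. This step's reaction energy reads 23.6 kcal/mol at M06-2X/def2-TZVP and 24.8 kcal/mol at ωB97M-V/def2-TZVP: a shift of +1.2 kcal/mol. Within the class, over 454 counted steps, the shift has its median at +1.8 kcal/mol; +1.0 kcal/mol to +2.6 kcal/mol holds eight of ten; this step, one of those counted, lies inside that span. For a further step of this class, add 1.8 kcal/mol to the value at M06-2X/def2-TZVP, and the result estimates its reaction energy at ωB97M-V/def2-TZVP, allowing 0.8 kcal/mol, that span's farthest reach from its median; it is the shift's spread that the margin measures: how near either level comes to the true value is another matter. This step by the rule: 23.6 kcal/mol plus 1.8 kcal/mol comes to 25.4 kcal/mol; the value computed at ωB97M-V/def2-TZVP is 24.8 kcal/mol, 0.6 kcal/mol away, inside the margin.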